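`CC[C@H:7]1[CH:5]=[C:4](C(F)(F)F)[O:6]1>>CC/[CH:7]=[CH:5]/[C:4](C(F)(F)F)=[O:6]`

`FC(F)(F)[C:4]1=[CH:5][C@@H:7](C2CC2)[O:6]1>>FC(F)(F)[C:4](/[CH:5]=[CH:7]/C1CC1)=[O:6]`

The pair shown is made of two reactions of a single class: from left to right as drawn, a four-electron ring opening of a 2H-oxete each time.

One thing separates the two structures: the group on C7, an ethyl group in the ethyl member and a cyclopropyl ring in the cyclopropyl member. On the left-hand side of each reaction stands a four-membered ring of one oxygen and three carbons, with a trifluoromethyl group on one ring carbon. The ring atoms run O6, C4, C5, C7, and C4 and C5 share a double bond. On the right-hand side the ring is open: each member is a chain, a trifluoromethyl ketone with a trans carbon-carbon double bond next to the carbonyl. In both members the same bonds change. O6-C7 breaks, so O6 stays attached to C4 alone. O6-C4 rises to a double bond, the ketone carbonyl. C5-C7 rises to a double bond. C4-C5 drops to a single bond. The varied group sits directly on C7, an atom whose bonds change, on both sides: on the left-hand side C7 is the ring carbon bonded to O6 and C5, and on the right-hand side it is one end of the C5-C7 double bond.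

A reaction energy is, for both members, the difference between the reactant and the product, each at its lowest located minimum, left-hand side subtracted from right-hand side; which member has the lower, that is the more negative, reaction energy is said only for differences above 1.0 kcal/mol; neither the kind of energy nor the medium changes: each number is an electronic reaction energy in the gas phase; the same structures, those optimised at B3LYP-D3(BJ)/def2-SVP, are used at both levels.

The ethyl member has a reaction energy of -27.9 kcal/mol at B3LYP-D3(BJ)/def2-SVP, the cyclopropyl member one of -30.8 kcal/mol: the cyclopropyl member is lower in reaction energy by 2.9 kcal/mol.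

At B3LYP-D3(BJ)/def2-TZVP the reaction energy of the ethyl member is -28.7 kcal/mol and that of the cyclopropyl member -31.8 kcal/mol: the cyclopropyl member is lower in reaction energy by 3.1 kcal/mol.

Subtracting the ethyl member's reaction energy from the cyclopropyl member's gives the energy of a formal exchange: the cyclopropyl member's reaction forwards, the ethyl member's backwards.

From B3LYP-D3(BJ)/def2-SVP to B3LYP-D3(BJ)/def2-TZVP, -0.8 kcal/mol is the shift of the ethyl member's reaction energy and -1.0 kcal/mol that of the cyclopropyl member's; the difference reads -2.9 kcal/mol at B3LYP-D3(BJ)/def2-SVP and -3.1 kcal/mol at B3LYP-D3(BJ)/def2-TZVP and so changes by 0.2 kcal/mol.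

In this class, where 368 pairs of 264 reactions are counted, a pair's difference changes by a median of 0.6 kcal/mol, against 0.9 kcal/mol for a reaction energy alone, both as sizes; in eight pairs out of ten the change is 1.2 kcal/mol or less; for the 303 pairs that can be ranked at B3LYP-D3(BJ)/def2-SVP, the ranking at B3LYP-D3(BJ)/def2-TZVP is the same in 286, reversed in none and too close to call in 17; that count includes this pair.

In the case of one more pair from this class, take the difference as it stands at B3LYP-D3(BJ)/def2-SVP and use that value at B3LYP-D3(BJ)/def2-TZVP: eight pairs out of ten stay within 1.2 kcal/mol; in 286 of the 303 ranked pairs the lower member stays the same; one reaction energy alone shifts by 0.9 kcal/mol in the median, more than the 0.6 kcal/mol of a difference but short of double; what is measured is the change of level, not the error of either level.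

Carried over unchanged, this pair's difference would be off by 0.2 kcal/mol, within the 1.2 kcal/mol allowed; and the cyclopropyl member keeps the lower reaction energy from B3LYP-D3(BJ)/def2-SVP to B3LYP-D3(BJ)/def2-TZVP.

How often such an estimate holds was counted on some computed cases of the class; for further cases it may hold less often.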